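Which bonds have to be made and broken in `[CH:9]#[N+:4][CH2-:6].c1ccc(C[CH:8]=[CH2:7])cc1>>c1ccc(C[C@@H:8]2[CH2:6][N:4]=[CH:9][CH2:7]2)cc1`, and what is each molecule on the two sides? As drawn, from left to right, this step is a 1,3-dipolar cycloaddition of a nitrile ylide to an alkene.

Two bonds have to be made, C9-C7 and C6-C8, and no pair of bonded atoms is parted. The new bonds join the two ends of the ylide to the two alkene carbons: the C9 end to the terminal carbon C7, and the C6 end to C8. What is lost is bond multiplicity: C7-C8 drops to a single bond, and the carbon-nitrogen triple bond of the ylide becomes a double bond.

The ylide is a chain of three heavy atoms. C9 bears one hydrogen and is triply bonded to N4, which carries the formal positive charge, and N4 is singly bonded to C6, a methylene end with the formal negative charge. The alkene is allylbenzene, in which C7 is a methylene carbon and C8 bears one hydrogen and the benzyl group. The product is a single neutral molecule with no formal charges, built on a five-membered ring that runs C6, N4, C9, C7, C8, with N4 as its one nitrogen. C8 is a stereocentre, drawn with one configuration, and the benzyl group stands on it outside the ring.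

Electronic energies in the gas phase are used throughout; the two levels differ in how the energy is computed, not in the structures: the geometries are those of B3LYP-D3(BJ)/def2-SVP; a reaction energy is the difference between the separate, relaxed molecules of the two sides. This step's reaction energy is -73.7 kcal/mol at M06-2X/def2-TZVP and -77.0 kcal/mol at ωB97M-V/def2-TZVP; the shift is -3.3 kcal/mol. Within the class, over 262 counted steps, the median shift is -3.8 kcal/mol and eight of ten fall between -4.3 kcal/mol and -3.4 kcal/mol; this step, one of those counted, lies over that span. On a further step of the class, the reaction energy at ωB97M-V/def2-TZVP is estimated as the one at M06-2X/def2-TZVP less 3.8 kcal/mol; 0.5 kcal/mol is the margin (how far that span reaches from its median); it is the shift's spread that the margin measures: how near either level comes to the true value is another matter. This step by the rule: -73.7 kcal/mol less 3.8 kcal/mol comes to -77.5 kcal/mol, against -77.0 kcal/mol at ωB97M-V/def2-TZVP, a gap of 0.5 kcal/mol, inside the margin; a step beyond the span's end nearer the median can still lie inside the margin, which is the span's longer side.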